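`CS[C:5]([O:8][C:6](C)(C)[CH:1]=[CH2:3])=[S:7]`

Your way into this step is the ring in which the bonds change, the ring of six reacting atoms at the saddle point, S7, C5, O8, C6, C1 and C3, in a chair: `CS[C:5]([O:8][C:6](C)(C)[CH:1]=[CH2:3])=[S:7]>>CS[C:5](=[O:8])[S:7][CH2:3][CH:1]=[C:6](C)C`. As drawn, from left to right, this step is a concerted [3,3] rearrangement of an O-allylic thiono compound to the S-allylic thiolo compound. What are you looking at in the reactant, `[CH2:3]=[CH:1][C:6](C)(C)[O:8][C:5](=[S:7])SC`? C5 is a thiocarbonyl carbon: it carries a methylthio group, a double bond to S7 and a single bond to O8. O8 is joined in turn to C6, and what does C6 bear? Two methyl groups and a vinyl group, in which C1 is double-bonded to the methylene end C3. Now read the changes between the two sides of the arrow. S7-C3 forms, a new bond from the sulfur to that methylene end. O8-C6 breaks, and the oxygen parts from the carbon with the two methyl groups. Around C5, C5-O8 rises to a double bond and S7-C5 drops to a single bond. In the carbon chain, C6-C1 rises to a double bond and C1-C3 drops to a single bond. What is new in the product, `CS[C:5](=[O:8])[S:7][CH2:3][CH:1]=[C:6](C)C`? C5 is now a carbonyl carbon between two sulfur atoms, and the carbon chain is bound to S7 through C3, with its alkene ending in the two methyl groups on C6. One level throughout, B3LYP-D3(BJ)/def2-SVP, geometries and harmonic frequencies included; 298.15 K, an ideal gas at 1 atm; in this class one molecule passes through the saddle point; each barrier is taken from the reactant at its lowest located minimum. To reach a free energy of activation the electronic barrier is corrected for zero-point energy, for thermal enthalpy and, through minus the temperature times its change, for entropy. This step's barrier goes from 18.5 kcal/mol in electronic energy to 17.2 kcal/mol in free energy: by -1.3 kcal/mol. In the 236 steps counted for this class the median correction is -0.9 kcal/mol, four in five from -1.6 kcal/mol to -0.1 kcal/mol; this step's correction lies inside that range. A margin of 0.8 kcal/mol around the electronic barrier less 0.9 kcal/mol took in at least four in five of these steps: keep it for a further step. For this step the median correction gives 17.6 kcal/mol, the computed barrier 17.2 kcal/mol: a gap of 0.4 kcal/mol, inside the margin.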